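Student: When `C=NCC` meets `[H]/N=C/N` and ends up as `[H]/N=C/CN(N)CC`, which bonds change, where does the top of the path lie, and how high is it?

Start with what the drawings show. In the imine `CC[N:4]=[CH2:3]`, C3 is an unsubstituted methylene end, joined by a double bond to N4, and N4 carries an ethyl group. In the second partner, `[H]/N=[CH:9]/[NH2:7]`, C9 carries one hydrogen, a double bond to an imino nitrogen, and the amino group N7. Compare this with the product `[H]/N=[CH:9]/[CH2:3][N:4](CC)[NH2:7]`. C3-C9 forms. N4-N7 forms. N7-C9 breaks. C3-N4 drops to a single bond. The double bond from C9 to the imino nitrogen is drawn the same on both sides. The reacting atoms C3, N4, N7 and C9 form a ring of four atoms at the transition state, and the amino group moves from carbon to nitrogen.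

What would one say from the structures alone? The forecaster reasoned that C9 would be a poor nucleophile, since the amino lone pair was thought to spread toward the imino nitrogen. It expected C9 to approach C3 to begin with, and it expected the amino group then to migrate from C9 to N4. The forecaster argued that the migrating nitrogen should have to build its new bond to N4 in order to gain anything, so the old bond to C9 should be the last to give way. From these two phases it expected a path in two stages with a late transition state. The four-membered arrangement, the poor nucleophile and the weak nitrogen-nitrogen bond as the reward should, in the forecaster's view, push the barrier up.

Now walk along the computed path. Two conventions come in here: by bond order is meant the Wiberg bond order in the IAO basis, by charge the IAO charge, and barriers are counted from the complex of the two partners; unless something else is named they are given in electronic energy, in the gas phase, at B3LYP-D3(BJ)/def2-SVP.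

Look at the four-atom ring while the two partners are still apart, and compare the two new contacts with the old amino bond: 24% into the stretch of the path in which the bonds change, the electronic energy at B3LYP-D3(BJ)/def2-SVP in the gas phase stands at 52.3 kcal/mol above the complex of the two partners; C3-C9 is 2.14 Å long (bond order 0.14), N4-N7 is 2.21 Å long (0.06), N7-C9 is 1.44 Å long (1.00).

Where is the top? The transition state lies at 57% of the stretch of the path in which the bonds change. On its position, the blind forecast that the transition state would be late does not hold: judged by how far the bond changes have come, the transition state is central.

Next, look beyond the top, and ask how the amino group now sits between C9 and N4: 75% into the stretch of the path in which the bonds change, the electronic energy at B3LYP-D3(BJ)/def2-SVP in the gas phase stands at 75.4 kcal/mol above the complex of the two partners; C3-C9 is 1.61 Å long (bond order 0.90), N4-N7 is 1.51 Å long (0.96), N7-C9 is 1.69 Å long (0.53).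

Do the bonds change one by one? N4-N7 reaches half of its change at 53% of the stretch of the path in which the bonds change, and N7-C9 reaches half of its change at 70% of that stretch. As to the sequence, the blind forecast that N4-N7 would change before N7-C9 along the path holds: along the path N7-C9 lags behind N4-N7. The forecast that the path would run in two stages does not hold: the path has a single stage.

That leaves the height. The calculation gives an 89.5 kcal/mol barrier in electronic energy above the complex of the two partners at B3LYP-D3(BJ)/def2-SVP in the gas phase. With the second functional on the same geometry comes an 89.4 kcal/mol barrier in electronic energy above the complex of the two partners at ωB97M-V/def2-TZVP//B3LYP-D3(BJ)/def2-SVP in the gas phase. For the height itself, the blind forecast of 48.0 kcal/mol for the barrier in electronic energy above the complex of the two partners at B3LYP-D3(BJ)/def2-SVP in the gas phase came out 41.5 kcal/mol too low.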